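Which bonds change when the selenoxide `C[Se@:6](=[O:2])[C@:9](C)(c1ccc([N+](=O)[O-])cc1)[CH3:1]` gives `C[Se:6][OH:2]` and `C[C:9](c1ccc([N+](=O)[O-])cc1)=[CH2:1]`, and what barrier does the step carry? Selenium Se6 carries a methyl group, the doubly bonded oxygen O2 and the carbon C9. C9 in turn bears two methyl groups and a phenyl ring with a nitro group para to C9; C1 is the carbon of one of these methyl groups, and H1 is one of its three hydrogens. The step drawn here, read from left to right, is a selenoxide syn elimination. H1 passes from C1 to O2: H1-C1 breaks and H1-O2 forms. C9-Se6 breaks in the same step. C1-C9 rises to a double bond, and Se6-O2 drops to a single bond. At the saddle point the reacting atoms C1, H1, O2, Se6 and C9 form a ring of five atoms. In the selenium product, O2 and H1 make up a hydroxyl group on Se6, whose other substituent is the methyl group. The other product is an alkene: C1 is its methylene end, and C9 bears a methyl group and the nitrophenyl ring. C1 carries three hydrogens in the selenoxide and two in the alkene. Se6 is bonded to three atoms in the selenoxide and to two in its product, and C9 is bonded to four atoms in the selenoxide and to three in the alkene. Nothing was optimised in a solvent model: the gas-phase geometries are kept, and the energy in such a model is computed on them as they are; a barrier is counted from the reactant at its lowest located minimum; the level is B3LYP-D3(BJ)/def2-SVP throughout, and the kind of energy is electronic. This step has a barrier of 14.1 kcal/mol in the gas phase and one of 16.1 kcal/mol in a conductor-like polarizable continuum model of acetonitrile: the change of medium shifts the barrier by +2.0 kcal/mol. With 134 steps of this class counted, this change of medium moves the barrier by +2.1 kcal/mol in the median; +0.8 kcal/mol to +3.0 kcal/mol covers eight of ten steps; this step, itself counted, lies within that span. As for a further step of this class, its barrier in the gas phase plus 2.1 kcal/mol stands for the one in the conductor-like model of acetonitrile; the margin on that is 1.3 kcal/mol, the span's greatest distance from the median; the margin speaks of the shift alone and leaves open whether the continuum model is right; the margin of this class is larger than half of its median shift (1.3 kcal/mol against 2.1 kcal/mol): in eight of ten counted steps the barrier shifts the same way, by +0.8 kcal/mol at one end and +3.0 kcal/mol at the other. On the present step 14.1 kcal/mol plus 2.1 kcal/mol comes out at 16.2 kcal/mol, while the conductor-like model of acetonitrile gives 16.1 kcal/mol, a distance of 0.1 kcal/mol, inside the margin; without the 2.1 kcal/mol of the rule the gap is 2.0 kcal/mol. B3LYP-D3(BJ)/def2-SVP puts this step's gas-phase barrier too low: on the same geometries ωB97M-V/def2-TZVP gives 24.5 kcal/mol.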